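Of the two ring bonds that must break in this cyclobutanone, which one has gone further by the time the molecule reaches the transition state? Let's read the structures before we touch any calculation. Here is the step as drawn: `C[C@@:6]1(Oc2ccccc2)[CH2:9][C:7](=O)[CH2:3]1>>C[C:6](Oc1ccccc1)=[CH2:3].O=[C:7]=[CH2:9]`. The step drawn here, read from left to right, is a [2+2] cycloreversion of a cyclobutanone to a ketene and an alkene.

The reactant holds a four-membered ring. Walk round it with me: C6 is bonded to C9, C9 to C7, C7 to C3, and C3 back to C6. C6 carries a methyl group and a phenoxy group, C7 carries the carbonyl oxygen, and C9 and C3 are methylene carbons. What has to happen? Two bonds break, and you can name them: C9-C6 and C3-C7. The other two ring bonds remain, and each changes character: C9-C7 rises to a double bond in the ketene, and C6-C3 rises to a double bond in the alkene. Notice where the two breaking bonds end. C9-C6 ends at the carbon with the phenoxy group. C3-C7 ends at the carbonyl carbon. So what should you ask? Do the two bonds go at one pace? If they part ways, which one goes ahead? And where on the path does the saddle point lie?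

Start with the distances. The ring begins with C9-C6 at 1.57 Å at the reactant end of the path and C3-C7 at 1.53 Å. The optimised saddle point has lengths of 2.57 Å for C9-C6 and 1.61 Å for C3-C7 at the transition state. What about the bonding itself? Here, charges are IAO charges and bond orders are Wiberg bond orders in the IAO basis, at B3LYP-D3(BJ)/def2-SVP. The bond order of C3-C7 at the transition state, 0.82, is larger than that of C9-C6, 0.28. In terms of progress, C9-C6 has made 71% of its change in bond order at the transition state, while C3-C7 has made 15% of its change in bond order. At the transition state, C3-C7 is less advanced than C9-C6. The two ring bonds that remain carry a bond order of 1.39 for C9-C7 at the transition state and a bond order of 1.09 for C6-C3.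

And the position on the path? The two breaking bonds have made 43% of their change in bond order on average, and this is a central transition state.

Which motion carries the molecule across? The saddle point has a single imaginary frequency of 185i cm-1, and of the stretching of the two breaking bonds in the imaginary mode, C9-C6 makes up 93%.

What do the two ends of that bond do to their charge? Compare C9 with a charge of -0.34 e at the reactant end of the path and C9 with a charge of -0.44 e at the transition state. At the other end, compare C6 with a charge of 0.23 e at the reactant end of the path and C6 with a charge of 0.33 e at the transition state.

Now, how high is the climb? Note that the level here is B3LYP-D3(BJ)/def2-TZVP//B3LYP-D3(BJ)/def2-SVP in the gas phase and the kind of energy electronic energy, save where another is named; a barrier is measured from the minimum at the reactant end of the path. The calculation puts the crossing at a 35.0 kcal/mol barrier at B3LYP-D3(BJ)/def2-TZVP//B3LYP-D3(BJ)/def2-SVP in the gas phase, in electronic energy, above the minimum at the reactant end of the path. And where does the step end? Between ring and fragments, the computed value is a 10.9 kcal/mol reaction energy at B3LYP-D3(BJ)/def2-TZVP//B3LYP-D3(BJ)/def2-SVP in the gas phase, in electronic energy, between the minima at the two ends of the path. On the same geometries the more reliable ωB97M-V/def2-TZVP puts this step's barrier about 10 kcal/mol higher than B3LYP-D3(BJ)/def2-TZVP does, which would make it about 45 kcal/mol. ωB97M-V/def2-TZVP also gives this step a reaction energy of +17.4 kcal/mol.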